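`C[Si](C)(C)[C:3]1=[CH:4][C:2](=O)[C@@H:5]1C#N`

Which bonds change in this step, what sits at its reacting atoms, and how high is its barrier? A trimethylsilyl group sits on C3, a cyano group sits on C5, and C2 carries the carbonyl oxygen, in the reaction `C[Si](C)(C)[C:3]1=[CH:4][C:2](=O)[C@@H:5]1C#N>>C[Si](C)(C)/[C:3]([CH:4]=[C:2]=O)=[CH:5]/C#N`. The step drawn here, read from left to right, is an electrocyclic ring opening of a cyclobutenone to a vinylketene.

The reactant has a four-membered ring, which runs from C2 through C4, C3 and C5 and back to C2. C2 is the ketone carbon, and its two ring bonds go to C4 and C5. C4 bears one hydrogen and is joined to C3 by the ring double bond. C3 bears no hydrogen: its substituent is the trimethylsilyl group, attached through silicon. C5 is the saturated ring carbon. It bears one hydrogen and the cyano group, and it is a stereocentre as drawn.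

The ring opens at C2-C5, and this bond breaks. No new bond forms between atoms that were unconnected in the reactant. C4-C3 drops to a single bond. C3-C5 rises to a double bond, and C2-C4 rises to a double bond.

The product `C[Si](C)(C)/[C:3]([CH:4]=[C:2]=O)=[CH:5]/C#N` is an open chain with a ketene unit, in which C2 is doubly bonded to both C4 and the oxygen. C5 is now an alkene carbon bearing its hydrogen and the cyano group, and it is no longer a stereocentre. As drawn, the cyano group and the trimethylsilyl group lie on opposite sides of the C3-C5 double bond.

Electronic energies in the gas phase, barriers from the minimum at the reactant end of the path; both levels on geometries from B3LYP-D3(BJ)/def2-SVP. 25.3 kcal/mol at M06-2X/def2-TZVP, 26.1 kcal/mol at ωB97M-V/def2-TZVP: this step's barrier moves by +0.8 kcal/mol between the two. That move has a median of +1.0 kcal/mol in its class (95 steps computed alike) and runs from +0.6 kcal/mol to +1.5 kcal/mol in eight of ten: this step lies inside that span. What to allow for on a next step of this class computed alike: 0.5 kcal/mol around the barrier at M06-2X/def2-TZVP with the class's median added, as in eight of ten or more of these steps. This step's own sum, 26.3 kcal/mol, misses its barrier at ωB97M-V/def2-TZVP by 0.2 kcal/mol: within the allowance; without the median added the miss is 0.8 kcal/mol; this step is one of the 95 steps counted.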